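What could the forecaster see, and what could it not? It could see no number from the calculation, neither an energy nor a length. What it had was the reaction as drawn, `Fc1ccc([N:1]=[N+:5]=[N-:8])cc1.COC(=O)[CH:4]=[CH2:7]>>COC(=O)[C@@H:4]1[N:1](c2ccc(F)cc2)[N:5]=[N:8][CH2:7]1`, along with the bonds that change, the level, the medium and the question asked.

As drawn, from left to right, this step is a 1,3-dipolar cycloaddition of an azide to an alkene. Partner A is `[N-:8]=[N+:5]=[N:1]c1ccc(F)cc1`, which bears N1, N5 and N8, and partner B is `[CH2:7]=[CH:4]C(=O)OC`, which bears C4 and C7. N1 carries the fluorophenyl ring, the ester group stands on C4, and C7 is the methylene end of the alkene. N1-C4 and N8-C7 form, and the product is drawn with a five-membered ring of N1, N5, N8, C7 and C4.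

What can be reasoned from that much? The forecaster reasoned that the ester group on C4 would polarise the alkene and leave C7 as the electrophilic carbon. It mistook the terminal nitrogen N8 for the nucleophilic end, which in an azide is the substituted nitrogen N1, and so reasoned that N8 should pair best with C7. On that premise the forecaster judged N1-C4 to be the less well matched pairing. From this it expected N8-C7 to be the shorter of the two forming bonds at the transition state, and it guessed a value for each. The forecaster judged that bond lengths of intermediate size and a partly formed ring would make the transition state central. For the barrier it expected a moderate electronic climb. It reasoned that the association of two molecules would add an entropy cost, and it guessed a free-energy value from the two.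

Each of these claims now needs its own test. Is there one pass between the two sides, or a stop on the way? The path runs in one stage. The saddle point has a single imaginary frequency of 404i cm-1. Which motion carries the system across it? Of the stretching of the two forming bonds in the imaginary mode, N8-C7 makes up 67%.

How long is N1-C4 at this point? The optimised structure has an N1-C4 distance of 2.21 Å at the transition state. The forecast of 2.30 Å for N1-C4 was 0.09 Å too long, which counts as a hit. And what about N8-C7? The same structure has an N8-C7 distance of 1.99 Å. The forecast of 2.05 Å for N8-C7 was 0.06 Å too long, which counts as a hit. What should these distances be set against? The product end of the path has an N1-C4 distance of 1.46 Å at the product end of the path and an N8-C7 distance of 1.48 Å.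

A distance is one measure, and bonding is another. The terms of that second measure come next: bond orders are Wiberg bond orders in the IAO basis and charges are IAO charges, at B3LYP-D3(BJ)/def2-SVP. The bond order of N8-C7 at the transition state, 0.46, is larger than that of N1-C4, 0.29. What remains of the bonds inside the two partners? The calculation has a bond order of 1.39 for N1-N5 at the transition state, a bond order of 1.46 for C4-C7 and a bond order of 2.07 for N8-N5. How much of the road to the product bonds has been covered? N1-C4 has covered 30% of the way to its product bond order at the transition state, and N8-C7 has covered 45% of the way to its product bond order. The two forming bonds have made 38% of their change in bond order on average. The blind forecast that the transition state would be central does not hold: the transition state is early.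

Has charge passed between the partners at this point? The two carry a net charge of -0.01 e on partner A at the transition state and a net charge of 0.01 e on partner B at the transition state. Which pair of frontier orbitals lies closer? The gap from the HOMO of partner B to the LUMO of partner A at B3LYP-D3(BJ)/def2-SVP, 6.4 eV, is larger than the gap from the HOMO of partner A to the LUMO of partner B at B3LYP-D3(BJ)/def2-SVP, 5.0 eV.

What does it cost to reach this geometry? Any answer in energy needs its terms fixed beforehand: unless the sentence names something else, read every energy as free energy (harmonic, 1 M) at ωB97M-V/def2-TZVP on geometries from B3LYP-D3(BJ)/def2-SVP in the gas phase and every barrier as measured from the separated molecules. The electronic distortion energy of partner A at B3LYP-D3(BJ)/def2-SVP in the gas phase, 23.6 kcal/mol, is larger than that of partner B, 7.3 kcal/mol. What do the distorted partners get back from each other? The calculation has an electronic interaction energy of -22.1 kcal/mol between the two distorted partners at the transition state at B3LYP-D3(BJ)/def2-SVP in the gas phase. And what waits at the end of the path? The whole step carries a -13.7 kcal/mol reaction energy in free energy (harmonic, 1 M) between the separate, relaxed molecules of the two sides at ωB97M-V/def2-TZVP//B3LYP-D3(BJ)/def2-SVP in the gas phase.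

That leaves the height of the pass. In electronic terms the calculation has a barrier that comes to 8.9 kcal/mol in electronic energy above the separated molecules at B3LYP-D3(BJ)/def2-SVP in the gas phase. As free energy, the height to ask about is a barrier that comes to 27.9 kcal/mol in free energy (harmonic, 1 M) above the separated molecules at ωB97M-V/def2-TZVP//B3LYP-D3(BJ)/def2-SVP in the gas phase. The blind forecast of 29.0 kcal/mol for the barrier in free energy (harmonic, 1 M) above the separated molecules at ωB97M-V/def2-TZVP//B3LYP-D3(BJ)/def2-SVP in the gas phase was 1.1 kcal/mol too high, which counts as a hit.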